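What has to happen to the bonds in `C[Se@@:5](=[O:2])[CH2:1]/[CH:3]=[CH:4]/c1ccco1>>C[Se:5][O:2][C@H:4](c1ccco1)[CH:3]=[CH2:1]`, and how high is the barrier for it?

Start with what the drawing demands: C4-O2 has to form, and C1-Se5 has to break. As drawn, from left to right, this step is a [2,3]-sigmatropic rearrangement of an allylic sulfoxide or selenoxide (the Mislow-Evans type).

Look at the reactant, `C[Se@@:5](=[O:2])[CH2:1]/[CH:3]=[CH:4]/c1ccco1`, atom by atom. The selenium atom Se5 carries three groups: a methyl group, the oxygen O2 through a double bond, and the methylene carbon C1. Its configuration is drawn as a defined one. C1 is joined to C3, and C3 is joined to C4 by a double bond with the E configuration. C4 bears one hydrogen and a furan ring, attached through the ring carbon next to the ring oxygen. That five-membered ring lies outside the labelled atoms and is drawn unchanged on both sides, as is the methyl group on selenium.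

C1 is the end of the three-carbon chain that is bonded to selenium, and C4 is the opposite end. The new bond C4-O2 joins that opposite end to the oxygen. In the same step, C3-C1 rises to a double bond, C4-C3 drops to a single bond, and Se5-O2 drops to a single bond. At the saddle point the reacting atoms C1, C3, C4, O2 and Se5 form a ring of five atoms.

In the product, `[CH2:1]=[CH:3][C@H:4]([O:2][Se:5]C)c1ccco1`, C4 now bears O2, the furan ring, one hydrogen and C3, with a drawn configuration. C1 is a terminal methylene end on C3, and Se5 bears the methyl group and O2.

Counted from the reactant at its lowest located minimum: electronic energies, gas phase, geometries from B3LYP-D3(BJ)/def2-SVP throughout. This step's barrier reads 10.8 kcal/mol at B3LYP-D3(BJ)/def2-SVP and 19.3 kcal/mol at ωB97M-V/def2-TZVP, a move by +8.5 kcal/mol. The 99 steps of its class computed alike show +12.1 kcal/mol in the median for that change, eight of ten between +7.3 kcal/mol and +13.6 kcal/mol: this step lies inside that span. In eight of ten or more of these steps the class's median, added to the barrier at B3LYP-D3(BJ)/def2-SVP, gave the barrier at ωB97M-V/def2-TZVP to within 4.8 kcal/mol: on a next step of the class computed alike allow for that much. On this step itself 10.8 kcal/mol with the median added gives 22.9 kcal/mol, 3.6 kcal/mol from the 19.3 kcal/mol at ωB97M-V/def2-TZVP: within that allowance; without the median added the miss is 8.5 kcal/mol; this step is itself among the 99 steps counted.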